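Look at the reaction as drawn: `[CH2:2]=[N+:3]=[N-:6].C[C:5]#[C:7]c1ccccc1>>C[C:5]1=[C:7](c2ccccc2)[CH2:2][N:3]=[N:6]1`. What sits on the reacting atoms? On the left, C2 is the methylene end of the diazo unit and carries two hydrogens. Next to it stands N3, with the positive formal charge, and beyond N3 stands N6, with the negative one. In the alkyne, C5 carries a methyl group and C7 carries a phenyl ring.

Which bonds have to form? Compare the two sides and you find two new bonds: C2-C7 forms and N6-C5 forms. They close a ring of five atoms in the product, made up of C5, C7, C2, N3 and N6, with the phenyl ring on C7 and the methyl group on C5. C2-N3 drops to a single bond. C7-C5 is drawn triple on the left and double on the right. The step drawn here, read from left to right, is a 1,3-dipolar cycloaddition of a diazo compound to an alkyne.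

Now to the energy of this step, where two questions stand open. How high is the barrier, and how far does that number differ from one level of theory to another? You also need to know where the structures come from. The saddle point, at which the reacting atoms form a ring of five atoms, and the minima on both sides were optimised at B3LYP-D3(BJ)/def2-SVP; every other level in this case is a single point on those geometries. Here the level is B3LYP-D3(BJ)/def2-SVP in the gas phase, energies are told in electronic energy and a barrier is measured from the separated molecules, save where something else is named.

Begin with the geometry's own level, which gives a 16.3 kcal/mol barrier in electronic energy above the separated molecules at B3LYP-D3(BJ)/def2-SVP in the gas phase. And the step as a whole? For that you have a reaction energy that comes to -53.2 kcal/mol in electronic energy between the separate, relaxed molecules of the two sides at B3LYP-D3(BJ)/def2-SVP in the gas phase.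

Now swap the basis set and leave the functional alone. What do you get for the barrier? The calculation arrives at a 14.5 kcal/mol barrier in electronic energy above the separated molecules at B3LYP-D3(BJ)/6-31G(d)//B3LYP-D3(BJ)/def2-SVP in the gas phase. From B3LYP-D3(BJ)/def2-SVP to B3LYP-D3(BJ)/6-31G(d)//B3LYP-D3(BJ)/def2-SVP the barrier, counted from the separated molecules, falls by 1.8 kcal/mol; both barriers are in electronic energy in the gas phase. For the whole step there is a reaction energy that comes to -57.6 kcal/mol in electronic energy between the separate, relaxed molecules of the two sides at B3LYP-D3(BJ)/6-31G(d)//B3LYP-D3(BJ)/def2-SVP in the gas phase.

Next, keep that basis set and swap the functional. Here you meet a 17.7 kcal/mol barrier in electronic energy above the separated molecules at M06-2X/6-31G(d)//B3LYP-D3(BJ)/def2-SVP in the gas phase. From B3LYP-D3(BJ)/def2-SVP to M06-2X/6-31G(d)//B3LYP-D3(BJ)/def2-SVP the barrier, counted from the separated molecules, rises by 1.4 kcal/mol; both barriers are in electronic energy in the gas phase. The whole step comes with a reaction energy that comes to -58.8 kcal/mol in electronic energy between the separate, relaxed molecules of the two sides at M06-2X/6-31G(d)//B3LYP-D3(BJ)/def2-SVP in the gas phase.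

Now go back to the basis set of the geometry's own level and take another functional. What stands there? You find a 15.5 kcal/mol barrier in electronic energy above the separated molecules at PBE0-D3(BJ)/def2-SVP//B3LYP-D3(BJ)/def2-SVP in the gas phase. From B3LYP-D3(BJ)/def2-SVP to PBE0-D3(BJ)/def2-SVP//B3LYP-D3(BJ)/def2-SVP the barrier, counted from the separated molecules, moves by 0.8 kcal/mol: the two values count as about the same; both barriers are in electronic energy in the gas phase. Over the whole step you have a reaction energy that comes to -61.7 kcal/mol in electronic energy between the separate, relaxed molecules of the two sides at PBE0-D3(BJ)/def2-SVP//B3LYP-D3(BJ)/def2-SVP in the gas phase.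

One level remains, and it differs from the geometry's own level in both functional and basis set. What does it give? For the whole step it gives a reaction energy that comes to -55.6 kcal/mol in electronic energy between the separate, relaxed molecules of the two sides at ωB97M-V/def2-TZVP//B3LYP-D3(BJ)/def2-SVP in the gas phase. For the saddle point you get a 19.1 kcal/mol barrier in electronic energy above the separated molecules at ωB97M-V/def2-TZVP//B3LYP-D3(BJ)/def2-SVP in the gas phase. From B3LYP-D3(BJ)/def2-SVP to ωB97M-V/def2-TZVP//B3LYP-D3(BJ)/def2-SVP the barrier, counted from the separated molecules, rises by 2.8 kcal/mol; both barriers are in electronic energy in the gas phase.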